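How high is the barrier for this step, and what does its transition state look like?

Let us start where the forecaster started. The forecaster could see the structures, the bond that changes and what was asked, but it could see no number of the calculation. The step as drawn is this: `CC(=O)[C@:4](C(C)C)([C:5](=[O:9])[O-:8])[N+:1](=O)[O-]>>CC(=O)[C:4](C(C)C)=[N+:1]([O-])[O-].[C:5](=[O:9])=[O:8]`. As drawn, from left to right, this step is a loss of carbon dioxide from a nitroacetate anion.

Take the drawing slowly. C4 carries four groups: an acetyl group, an isopropyl group, the nitro group through N1 and the carboxylate group through C5. C5-C4 breaks, and C5 leaves with O8 and O9 as carbon dioxide. In that departing unit, O8-C5 rises to a double bond. On the side that stays, C4-N1 rises to a double bond, and the double bond from N1 to oxygen drops to a single bond. No proton moves anywhere in the drawing.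

Here is what one would expect from those structures. The forecaster reasoned that the electron pair of the breaking bond would stay on C4 and pass on into the nitro group. It expected the acetyl carbonyl to share that negative charge with the nitro group. The forecaster argued that the charge would be moved and not created, since the carboxylate already bears it. It reasoned that the solvent penalty should stay small for that reason. From all this the forecaster guessed one figure for the barrier and one for the length of C5-C4 at the saddle point. The forecaster expected the transition state to sit near the middle of the path. It reasoned that the spreading of charge would begin well before the bond was gone.

Now we can open the calculation. The path runs in one stage, and the saddle point has a single imaginary frequency of 355i cm-1. The path has the s-trans shape: the non-reacting carbonyl group on C4 has its oxygen on the side of its bond to C4 away from the forming double bond C4-N1.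

Next come the energies, and here the level is ωB97M-V/def2-TZVP//B3LYP-D3(BJ)/ma-def2-SVP (with p functions on hydrogen) in a conductor-like polarizable continuum model of water, energies are told in electronic energy and a barrier is measured from the reactant at its lowest located minimum, save where something else is named; the geometries were optimised in that medium too. The climb to the saddle point comes out as a barrier of 10.1 kcal/mol above the reactant at its lowest located minimum, in electronic energy at ωB97M-V/def2-TZVP//B3LYP-D3(BJ)/ma-def2-SVP (with p functions on hydrogen) in a conductor-like polarizable continuum model of water. The blind forecast of 20.0 kcal/mol for the barrier in electronic energy above the reactant at its lowest located minimum at ωB97M-V/def2-TZVP//B3LYP-D3(BJ)/ma-def2-SVP (with p functions on hydrogen) in a conductor-like polarizable continuum model of water was 9.9 kcal/mol too high. The step as a whole comes to a reaction energy of 1.4 kcal/mol between the separate, relaxed molecules of the two sides, in electronic energy at ωB97M-V/def2-TZVP//B3LYP-D3(BJ)/ma-def2-SVP (with p functions on hydrogen) in a conductor-like polarizable continuum model of water.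

Back to the geometry of the breaking bond. The optimised reactant has a C5-C4 distance of 1.61 Å at the reactant end of the path, and the saddle point has a C5-C4 distance of 2.08 Å at the transition state. The forecast of 2.05 Å for C5-C4 was 0.03 Å too short, which counts as a hit.

Next we look at charges and bonds, and the bond orders are of Wiberg's kind, in the IAO basis and the charges are IAO charges, at B3LYP-D3(BJ)/ma-def2-SVP (with p functions on hydrogen). On the departing carbon the calculation has C5 with a charge of 0.52 e at the reactant end of the path and C5 with a charge of 0.59 e at the transition state. The carbon that stays has C4 with a charge of -0.04 e at the reactant end of the path and C4 with a charge of -0.11 e at the transition state.

How far have the bonds come at the saddle point? The breaking bond has a bond order of 0.37 for C5-C4, and C5-C4 stands at 55% of its change in bond order. The two carbon-oxygen bonds of the departing unit show a bond order of 1.72 for O8-C5 and a bond order of 1.72 for C5-O9. Toward the nitro group there stands a bond order of 1.05 for C4-N1.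

That leaves the position of the transition state on the path. The blind forecast that the transition state would be central holds: the transition state is central.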